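Read the drawing before anything else. The bromo member is `Br[c:9]1[cH:3][cH:4]o[cH:8]1.CO/[CH:2]=[CH:5]/C#N>>CO[C@H:2]1[C@@H:8]2O[C@@H:4]([CH:3]=[C:9]2Br)[C@@H:5]1C#N`, a furan, `Br[c:9]1[cH:3][cH:4]o[cH:8]1`, meeting a substituted alkene, `CO/[CH:2]=[CH:5]/C#N`. The ring carbons C4 and C8 both sit on the furan oxygen, and these are the ends that pick up new partners. On the alkene, C5 carries the cyano group and C2 carries the methoxy group. Two bonds form, C4-C5 and C8-C2. In the furan ring C3-C9 rises to a double bond, while C4-C3 and C9-C8 drop to single bonds, and C5-C2 of the alkene drops to a single bond as well.

The cyano member uses the same alkene with a different furan, `N#C[c:9]1[cH:3][cH:4]o[cH:8]1`. The one change is the group on C9: bromine in one member, a cyano group in the other. C9 gains no new bond itself. It stands next to C8, which does, and C3 lies between it and C4.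

The forecaster thought the comparison would be mainly electronic. It reasoned that the main flow of electrons would run from the furan into the alkene. It reasoned that a cyano group on C9 would drain the diene and weaken that main interaction. It judged that bromine would be much milder and would leave the furan's diene character largely intact. The forecaster expected the bromo member to have the lower barrier, and it expected the cyano member to sit somewhat higher. It expected a modest gap, since the group would stand off the bonding ends.

Unless the sentence names something else, read every energy as electronic energy at ωB97M-V/def2-TZVP on geometries from B3LYP-D3(BJ)/def2-SVP in the gas phase and every barrier as measured from the separated molecules. The blind forecast that the bromo member would have the lower barrier holds: the barrier in electronic energy above the separated molecules at ωB97M-V/def2-TZVP//B3LYP-D3(BJ)/def2-SVP in the gas phase for the bromo member, 24.6 kcal/mol, is lower than that for the cyano member, 26.2 kcal/mol. On the size of the gap, the blind forecast of 1.5 kcal/mol for the gap by which the bromo member would lie below the other, both barriers taken in electronic energy above the separated molecules at ωB97M-V/def2-TZVP//B3LYP-D3(BJ)/def2-SVP in the gas phase, came out 0.1 kcal/mol too small, which counts as a hit. Going from bromine to cyano on C9, the barrier in electronic energy above the separated molecules at ωB97M-V/def2-TZVP//B3LYP-D3(BJ)/def2-SVP in the gas phase of the cyano member lies 1.6 kcal/mol above that of the bromo member.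

Now to the transition states of the two members. The changed group stands next to C8. The bond to ask about now is C8-C2, the new bond at that end of the furan. C8-C2 at the transition state of the bromo member, 2.06 Å, is longer than that bond at the transition state of the cyano member, 2.01 Å. At the other end of the furan stands C4-C5: C4-C5 at the transition state of the bromo member, 2.16 Å, is shorter than that bond at the transition state of the cyano member, 2.20 Å. Setting the two new bonds against each other inside each structure, C8-C2 at the transition state of the bromo member, 2.06 Å, is shorter than C4-C5, 2.16 Å, and C4-C5 at the transition state of the cyano member, 2.20 Å, is longer than C8-C2, 2.01 Å.

Next, how far each bond has come: the bond orders are of Wiberg's kind, in the IAO basis, at B3LYP-D3(BJ)/def2-SVP, and the two members are about the same in the share of its change in bond order that C4-C5 has made and the share of its change in bond order that C8-C2 has made, all at the transition state. As for the place of the saddle point on the path, the transition state is central in both members.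

At the far end of the step, with the new ring closed, the reaction energy in electronic energy between the separate, relaxed molecules of the two sides at ωB97M-V/def2-TZVP//B3LYP-D3(BJ)/def2-SVP in the gas phase for the bromo member, -9.5 kcal/mol, is lower than that for the cyano member, -6.9 kcal/mol. For a second reading of the barriers, the barrier in electronic energy above the separated molecules at B3LYP-D3(BJ)/def2-SVP in the gas phase for the bromo member, 21.8 kcal/mol, is lower than that for the cyano member, 23.1 kcal/mol.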